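In `[CH:5]#[N+:2][CH2-:8].CC(C)C[C:9]#[CH:6]>>CC(C)C[C:9]1=[CH:6][CH2:8][N:2]=[CH:5]1` the bonds to be made are C5-C9 and C8-C6, and C9-C6 drops to a double bond, as does C5-N2. The step drawn here, read from left to right, is a 1,3-dipolar cycloaddition of a nitrile ylide to an alkyne. The nitrile ylide is a chain of three heavy atoms: C5, a carbon with one hydrogen, stands at one end; N2, with the positive charge, stands in the middle; and C8, a methylene end with the negative charge, stands at the other. The alkyne is terminal: C9, the carbon that meets C5, carries an isobutyl group, and C6, the carbon that meets C8, carries one hydrogen. The product is an uncharged ring of five atoms, in which the methylene C8 lies between N2 and C6. The ring holds two double bonds, one of them carbon-nitrogen. Nothing was optimised in a solvent model: the gas-phase geometries are kept, and the energy in such a model is computed on them as they are; every barrier is taken from the separated molecules; one level serves throughout, B3LYP-D3(BJ)/def2-SVP, and the energies are electronic. In the gas phase this step's barrier is 7.6 kcal/mol; in a conductor-like polarizable continuum model of toluene it is 9.0 kcal/mol; that makes a shift of +1.4 kcal/mol. Looking at all 305 counted steps of this class, the barrier shifts by a median of +1.0 kcal/mol, in eight of ten steps by +0.6 kcal/mol to +1.4 kcal/mol; this step, itself counted, lies at the upper edge of that span. For a further step that belongs to this class, add 1.0 kcal/mol to the value in the gas phase, and the result estimates that step's barrier in the conductor-like model of toluene; that estimate has a margin of 0.4 kcal/mol (so far does the span reach from its median); what the margin covers is the shift's spread among the counted steps, not a model's error. Carried out on this step, the rule gives 7.6 kcal/mol plus 1.0 kcal/mol, that is 8.6 kcal/mol; the barrier computed in the conductor-like model of toluene is 9.0 kcal/mol; the gap, 0.4 kcal/mol, lies inside the margin; with nothing added the gap would be 1.4 kcal/mol.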